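Study notes on one step, written so I can redo it from the drawing: `C1(=O)/C(=N\NC(=S)NC[CH:4]=[CH2:2])c2cc(ccc2N1)C.c1c([C:5]#[N+:3][O-:7])ccc(F)c1>>c1(C)cc2c(NC(=O)/C2=N\NC(NC[C@H:4]2[CH2:2][C:5](c3ccc(cc3)F)=[N:3][O:7]2)=S)cc1`.

Start with the groups around the reacting atoms. In the substrate, C2 is the terminal methylene end of the alkene. C4 is the alkene's other carbon: it bears one hydrogen and the methylene group that ties it to a nitrogen of the thiocarbonyl unit. The methylated bicyclic lactam lies beyond that thiocarbonyl unit. In the fluorophenyl nitrile oxide, C5 carries the fluorinated aryl ring and is bonded to N3, and N3 is bonded to O7. N3 has a formal positive charge and O7 a formal negative one.

The drawing shows a cycloaddition of a nitrile oxide to a terminal alkene.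

The new bonds are C2-C5 and C4-O7. C2-C4 turns into a single bond. C5-N3 is drawn triple on the left and double on the right. The product carries a new five-membered ring, with its oxygen and nitrogen side by side.

Open questions: how long are the two new bonds at the saddle point, and how much bond order does each carry there? What has happened to the bonds of the reactants? Which partner gives electrons? How large is the barrier, and where does the step end? Both geometries and energies come from the neural network potential OrbMol v2. The potential imitates ωB97M-V with def2-TZVPD. A small network taught on related steps at the potential's target DFT level corrected both geometries and energies.

Lengths come first: the transition state has 2.20 Å for C2-C5 and 2.25 Å for C4-O7 in the transition structure. Here Wiberg bond orders and charges stem from GFN2-xTB. The same structure shows a bond order of 0.26 for C2-C5 at the saddle, alongside a bond order of 0.19 for C4-O7. Among the bonds present in the reactants, the calculation yields a bond order of 1.69 for C2-C4, a bond order of 2.06 for C5-N3 and a bond order of 1.40 for N3-O7.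

Now the electrons. The substrate has given up electron density at the transition state, and the fluorophenyl nitrile oxide has taken up electron density at the transition state.

On to the energies.

Barriers count from the separate molecules, as gas-phase electronic energy.

For this step the calculation gives an 8.7 kcal/mol barrier. The barrier comes from one starting conformer.

Where does the step end? The two sides are separated by a -55.1 kcal/mol reaction energy between the isolated, relaxed molecules of both sides.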